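Write the step on the board with its labels, `O=[N+]([O-])/[CH:4]=[CH:1]/[CH:9]=[CH2:7].CC(=O)/[CH:6]=[CH:2]/C(F)(F)F>>CC(=O)[C@@H:6]1[C@@H:4]([N+](=O)[O-])[CH:1]=[CH:9][CH2:7][C@H:2]1C(F)(F)F`, and start with the bonds. C7-C2 has to be made, and so does C4-C6. What has to be broken? None of the bonds breaks outright; the other changes are changes of bond order. C2-C6 drops to a single bond, C7-C9 drops to a single bond, and C1-C4 drops to a single bond, while C9-C1 rises to a double bond.

Now look at where the groups stand. The nitro group is on C4, the acetyl group is on C6, the trifluoromethyl group is on C2, and C7 is a methylene end. Walk round the new connections: C7, C9, C1, C4, C6, C2 and back to C7, so a ring of six atoms closes. As drawn, from left to right, this step is a Diels-Alder reaction. The transition state on this path is exo.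

So what do you want to know about this saddle point? How high does it stand above the two molecules apart? And when someone quotes you "the barrier", which barrier is meant, given that one saddle point can carry several correct numbers? Before any number, you need the setting, unless another is named: electronic energy, ωB97M-V/def2-TZVP//B3LYP-D3(BJ)/def2-SVP, the gas phase; a barrier is measured from the separated molecules.

In the calculation this step has a 13.7 kcal/mol barrier in electronic energy above the separated molecules at ωB97M-V/def2-TZVP//B3LYP-D3(BJ)/def2-SVP in the gas phase. Next on the ladder is zero-point energy, and there the step has a 15.6 kcal/mol barrier in electronic energy with zero-point energy above the separated molecules at ωB97M-V/def2-TZVP//B3LYP-D3(BJ)/def2-SVP in the gas phase. What about enthalpy? Here you meet a 14.7 kcal/mol barrier in enthalpy above the separated molecules at ωB97M-V/def2-TZVP//B3LYP-D3(BJ)/def2-SVP in the gas phase. Now take free energy. The harmonic treatment gives you a 30.0 kcal/mol barrier in free energy (harmonic, 1 atm) above the separated molecules at ωB97M-V/def2-TZVP//B3LYP-D3(BJ)/def2-SVP in the gas phase.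

Low modes are the next choice. The treatment of low modes after Grimme gives each vibration an entropy between that of a harmonic oscillator and that of a free rotor, closer to the rotor the softer the vibration, and it leaves zero-point energy and enthalpy harmonic. With that treatment you get a 30.6 kcal/mol barrier in free energy (low modes after Grimme, 1 atm) above the separated molecules at ωB97M-V/def2-TZVP//B3LYP-D3(BJ)/def2-SVP in the gas phase.

One choice remains, the standard state. Move it, and the harmonic treatment shows a 28.1 kcal/mol barrier in free energy (harmonic, 1 M) above the separated molecules at ωB97M-V/def2-TZVP//B3LYP-D3(BJ)/def2-SVP in the gas phase. The treatment after Grimme, on that same standard state, shows a 28.7 kcal/mol barrier in free energy (low modes after Grimme, 1 M) above the separated molecules at ωB97M-V/def2-TZVP//B3LYP-D3(BJ)/def2-SVP in the gas phase.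

Where does the step lead? It leads to the ring `CC(=O)[C@H]1[C@H](C(F)(F)F)CC=C[C@@H]1[N+](=O)[O-]`. The path has a reaction energy of -40.7 kcal/mol in electronic energy between the minima at the two ends of the path at B3LYP-D3(BJ)/def2-SVP in the gas phase. The same path has a reaction energy of -44.7 kcal/mol in electronic energy between the minima at the two ends of the path at ωB97M-V/def2-TZVP//B3LYP-D3(BJ)/def2-SVP in the gas phase.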